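How high is the barrier of the step `C[C:6]1=[CH:4][CH:8]=[CH:3]C1.c1coc(C[CH:2]=[O:1])n1>>C[C@@:6]12C[C@@H:3]([CH:8]=[CH:4]1)[C@@H:2](Cc1ncco1)[O:1]2`, and how far does that number differ from one level of theory to another?

Two bonds have to be made: C3-C2 and C6-O1. In the same step C2-O1 drops to a single bond, C3-C8 drops to a single bond, C4-C6 drops to a single bond, and C8-C4 rises to a double bond. The step drawn here, read from left to right, is a hetero-Diels-Alder reaction of a diene with a heterodienophile.

The diene `C[C:6]1=[CH:4][CH:8]=[CH:3]C1` is a five-membered ring with its double bonds at C4-C6 and C3-C8, a methyl group on C6, and a ring methylene joining the two ends, C3 and C6. The heterodienophile `c1coc(C[CH:2]=[O:1])n1` brings the carbonyl group C2-O1, and C2 is linked through a methylene to the oxazole ring. C6, the carbon with the methyl group, takes the oxygen, C3 takes the carbonyl carbon, and the oxazole ring stays as drawn in the product `C[C@@:6]12C[C@@H:3]([CH:8]=[CH:4]1)[C@@H:2](Cc1ncco1)[O:1]2`.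

The saddle point and the minima on both sides were optimised at B3LYP-D3(BJ)/def2-SVP. At that saddle point the reacting atoms form a ring of six atoms, and its shape is endo. Every other level is a single point on those structures. What does the move from the level of the geometry to each other level do to the barrier? What barrier stands at each level?

What follows is electronic energy at B3LYP-D3(BJ)/def2-SVP in the gas phase, with each barrier counted from the separated molecules, wherever nothing else is named. Take the shifts level by level, beginning with the first single point. In electronic energy in the gas phase, the change from B3LYP-D3(BJ)/def2-SVP to B3LYP/6-31G(d)//B3LYP-D3(BJ)/def2-SVP raises the barrier, counted from the separated molecules, by 7.7 kcal/mol. For the next level, in electronic energy in the gas phase, the change from B3LYP-D3(BJ)/def2-SVP to M06-2X/6-311+G(d,p)//B3LYP-D3(BJ)/def2-SVP raises the barrier, counted from the separated molecules, by 3.0 kcal/mol. Two further levels remain to be taken. In electronic energy in the gas phase, the change from B3LYP-D3(BJ)/def2-SVP to PBE0-D3(BJ)/def2-SVP//B3LYP-D3(BJ)/def2-SVP lowers the barrier, counted from the separated molecules, by 2.8 kcal/mol. The last of the shifts is this: in electronic energy in the gas phase, the change from B3LYP-D3(BJ)/def2-SVP to PBE0-D3(BJ)/def2-TZVP//B3LYP-D3(BJ)/def2-SVP moves the barrier, counted from the separated molecules, by 0.1 kcal/mol: the two values count as about the same.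

Now the barriers themselves, in the same order of levels. Keeping the structures of the saddle point and of the minima on both sides as B3LYP-D3(BJ)/def2-SVP gave them, the barrier in electronic energy above the separated molecules in the gas phase is 9.8 kcal/mol at B3LYP-D3(BJ)/def2-SVP, 17.5 kcal/mol at B3LYP/6-31G(d), 12.8 kcal/mol at M06-2X/6-311+G(d,p), 10.8 kcal/mol at M06-2X/6-31G(d), 7.0 kcal/mol at PBE0-D3(BJ)/def2-SVP and 9.7 kcal/mol at PBE0-D3(BJ)/def2-TZVP.

Now the reaction energies: where does the product lie against the separated reactants at each level? The calculation starts from a reaction energy that comes to -13.6 kcal/mol in electronic energy between the separate, relaxed molecules of the two sides at B3LYP-D3(BJ)/def2-SVP in the gas phase. Next comes a reaction energy that comes to -6.4 kcal/mol in electronic energy between the separate, relaxed molecules of the two sides at B3LYP/6-31G(d)//B3LYP-D3(BJ)/def2-SVP in the gas phase. The step then stands at a reaction energy that comes to -16.5 kcal/mol in electronic energy between the separate, relaxed molecules of the two sides at M06-2X/6-311+G(d,p)//B3LYP-D3(BJ)/def2-SVP in the gas phase. After that comes a reaction energy that comes to -20.8 kcal/mol in electronic energy between the separate, relaxed molecules of the two sides at M06-2X/6-31G(d)//B3LYP-D3(BJ)/def2-SVP in the gas phase. The next entry is a reaction energy that comes to -21.6 kcal/mol in electronic energy between the separate, relaxed molecules of the two sides at PBE0-D3(BJ)/def2-SVP//B3LYP-D3(BJ)/def2-SVP in the gas phase. The final entry is a reaction energy that comes to -17.4 kcal/mol in electronic energy between the separate, relaxed molecules of the two sides at PBE0-D3(BJ)/def2-TZVP//B3LYP-D3(BJ)/def2-SVP in the gas phase.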